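Groups on and beside the reacting atoms, read off `C[Si](C)(C)O[C:1]1=[C:2](C)[CH2:6][CH:3]=[CH:9][CH2:7]1>>C[Si](C)(C)O[c:1]1[c:2](C)[cH:6][cH:3][cH:9][cH:7]1.[H][H]`: C7 and C6 are the two ring methylene carbons, C7 bonded to C1, which bears the trimethylsilyloxy group, and C6 bonded to C2, which bears the methyl group. As drawn, from left to right, this step is a loss of dihydrogen from a cyclohexa-1,4-diene to an arene.

The reactant `C[C:2]1=[C:1](O[Si](C)(C)C)[CH2:7][CH:9]=[CH:3][CH2:6]1` is a silyl enol ether built on a six-membered ring of carbon atoms. Going round the ring: C1, C2, C6, C3, C9, C7, and back to C1. C1-C2 is one ring double bond; C1 carries the oxygen, C2 carries the methyl group, and neither bears a hydrogen. C3-C9 is the other ring double bond, and each of its carbons bears one hydrogen. A methylene carbon separates the two double bonds on each side: C6 stands between C2 and C3, C7 between C9 and C1. C6 and C7 face each other across the ring, with two ring atoms between them on either way round. Silicon bears three methyl groups and is joined to the ring through oxygen.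

Each methylene carbon has two hydrogens, and one on each is named here after its carbon: H6 on C6, H7 on C7. The C6-H6 bond breaks and the H7-C7 bond breaks. One bond forms, the new bond H7-H6, which gives dihydrogen, `[H][H]`. Within the ring, C7-C1, C7-C9, C2-C6 and C6-C3, all single as drawn in the reactant, gain double-bond character. C1-C2 and C3-C9, double as drawn there, become ring bonds of the arene. What is new in the product `C[c:2]1[cH:6][cH:3][cH:9][cH:7][c:1]1O[Si](C)(C)C` is that benzene ring, in which C6, C3, C9 and C7 now bear one hydrogen each.

Both barriers count from the reactant at its lowest located minimum, at B3LYP-D3(BJ)/def2-SVP, with geometries and harmonic frequencies of that level, as an ideal gas at 298.15 K and 1 atm; in this class one molecule passes through the saddle point. From electronic to Gibbs free energy a barrier adds three changes: zero-point energy, thermal enthalpy, and entropy times minus the temperature. In electronic energy 47.5 kcal/mol, in free energy 44.0 kcal/mol: this reaction's correction comes to -3.5 kcal/mol. 74 reactions counted for the class: a median correction of -4.0 kcal/mol, four in five between -4.3 kcal/mol and -3.5 kcal/mol; here it lies at the upper end of that range. What to try on a further reaction of the class: take off 4.0 kcal/mol, allow a margin of 0.5 kcal/mol; at least four cases in five stayed inside that. What the median correction gives here, 43.5 kcal/mol, misses the computed 44.0 kcal/mol by 0.5 kcal/mol: inside the margin.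

How often such an estimate holds was counted on some computed cases of the class; for further cases it may hold less often.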